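`FC(F)(F)[C:7]1=[C:8](C(F)(F)F)[C@:2]2(C3OCCO3)O[C@H:5]1[CH:4]=[CH:1]2`

Bonds C2-C8 and C5-C7 are the ones to look at in `FC(F)(F)[C:7]1=[C:8](C(F)(F)F)[C@:2]2(C3OCCO3)O[C@H:5]1[CH:4]=[CH:1]2>>FC(F)(F)[C:7]#[C:8]C(F)(F)F.C1COC([c:2]2o[cH:5][cH:4][cH:1]2)O1`. As drawn, from left to right, this step is a retro-Diels-Alder loss of an alkyne from a 7-oxanorbornadiene to a furan.

What is the molecule on the left? It is the bicycle `FC(F)(F)[C:7]1=[C:8](C(F)(F)F)[C@@:2]2(C3OCCO3)[CH:1]=[CH:4][C@@H:5]1O2`. A six-membered carbon ring runs through C2, C1, C4, C5, C7 and C8, and a single oxygen atom bridges its two opposite atoms, C2 and C5. The ring holds two carbon-carbon double bonds, C7-C8 and C1-C4.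

What stands on the right? There are two molecules. One is the alkyne `FC(F)(F)[C:7]#[C:8]C(F)(F)F`, made of C7, C8 and their substituents. The other is the furan `[cH:4]1[cH:5]o[c:2](C2OCCO2)[cH:1]1`, whose five-membered ring consists of C2, C1, C4, C5 and the bridging oxygen of the bicycle.

Which bonds are gone, and which are new? C2-C8 breaks and C5-C7 breaks. No bond joins two atoms that stood unbonded on the left. The new bonding lies between atoms already joined. C7-C8, drawn double on the left, is drawn triple on the right. In the furan, drawn with alternating bonds, C2-C1 rises to a double bond, C4-C5 rises to a double bond, and C1-C4 drops to a single bond.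

What sits at the reacting atoms? C7 and C8 each carry a trifluoromethyl group. C2 carries a dioxolane ring, attached through the carbon between its two oxygen atoms, and C5 carries a hydrogen. C2 and C5 are drawn as stereocentres in the bicycle, and neither is a stereocentre in the furan.

Both reaction energies are differences between the separate, relaxed molecules of the two sides, product side less reactant side; throughout this class one molecule becomes two; everything here is at B3LYP-D3(BJ)/def2-SVP in the gas phase, the geometries and harmonic frequencies too. This step has an electronic reaction energy of 26.0 kcal/mol; with zero-point energy it stands at 23.3 kcal/mol: a correction of -2.7 kcal/mol. The correction is a change in zero-point energy, the energy that every vibration keeps even at absolute zero: where one molecule splits, some of its vibrations turn into translation and rotation of the two parts, which takes from the product side's zero-point energy. Over 8,144 computed steps of every class in which one molecule becomes two (up to 24 non-hydrogen atoms), the median of the corrections is -3.8 kcal/mol and four in five fall between -5.0 kcal/mol and -2.4 kcal/mol; for a step whose class is not counted, that gives: electronic reaction energy less 3.8 kcal/mol, margin 1.4 kcal/mol. The 242 steps counted for this class have their median correction at -3.8 kcal/mol, and four in five of the corrections lie between -4.4 kcal/mol and -3.0 kcal/mol; this step lies over that range. The finer rule puts the reaction energy with zero-point energy of a further step of the class at its electronic reaction energy less 3.8 kcal/mol, margin 0.8 kcal/mol, as far as that range reaches from the median; the two margins come from how far the corrections scatter; the error of the level itself is in neither. For this step the count of molecules alone leads to 22.2 kcal/mol, the calculation to 23.3 kcal/mol: a gap of 1.1 kcal/mol, inside the count's margin of 1.4 kcal/mol. The class's rule yields 26.0 kcal/mol less 3.8 kcal/mol, that is 22.2 kcal/mol, and leaves 1.1 kcal/mol to the computed 23.3 kcal/mol: outside the class's margin of 0.8 kcal/mol; on this step neither rule is the closer.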